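How does an acyl group move from an oxygen to the carbon next door, and what does that move cost? Look at the reactant, `O=CC[C:3](=O)[O:9][C-:6]=[NH2+:4]`. The carbonyl carbon C3 hangs on O9, and O9 in turn holds C6, which is drawn with a negative formal charge beside the positively charged N4. On the far side of C3 you find a methylene group and then an aldehyde. Now look at the product, `O=CC[C:3](=O)[C:6](=[O:9])[NH2:4]`. Here C3 is attached to C6 directly, O9 is a carbonyl oxygen on C6, and N4 is a plain amino nitrogen.

What has to happen? C6-C3 forms and C3-O9 breaks. C3, O9 and C6 are the atoms involved, so the reacting atoms close a ring of three atoms at the transition state.

How long are the two bonds there? The optimised saddle point shows lengths of 1.78 Å for C6-C3 and 1.59 Å for C3-O9 at the transition state. For scale, the path begins with a C3-O9 distance of 1.39 Å at the reactant end of the path and ends with a C6-C3 distance of 1.55 Å at the product end of the path.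

How far has each bond come? A word on bookkeeping: the bond orders are of Wiberg's kind, in the IAO basis and the charges are IAO charges, at B3LYP-D3(BJ)/def2-SVP. By that count, C6-C3 has made 55% of its change in bond order at the transition state, and C3-O9 has made 42% of its change in bond order. Where does this place the saddle point between the two ends? In the calculation, the transition state is central.

Which motion carries you over the top? The vibrational analysis has a single imaginary frequency of 423i cm-1, and within that mode C6-C3 makes up 51% of the stretching of the two forming and breaking bonds in the imaginary mode.

Now you may ask about energy. The convention is this: energies are given in electronic energy at M06-2X/def2-TZVP//B3LYP-D3(BJ)/def2-SVP in the gas phase, unless something else is named, and a barrier is counted from the minimum at the reactant end of the path. How high is the climb? The calculation finds a barrier of 21.0 kcal/mol in electronic energy above the minimum at the reactant end of the path at M06-2X/def2-TZVP//B3LYP-D3(BJ)/def2-SVP in the gas phase. And where does the step end? The migration closes with a reaction energy of -35.9 kcal/mol in electronic energy between the minima at the two ends of the path at M06-2X/def2-TZVP//B3LYP-D3(BJ)/def2-SVP in the gas phase.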